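`O=[S@:3](c1ccoc1)[O:6][CH2:4][CH:5]=[CH2:9]`

C9-S3 has to be made and C4-O6 has to be broken in `O=[S@:3](c1ccoc1)[O:6][CH2:4][CH:5]=[CH2:9]>>O=[S:3](c1ccoc1)([CH2:9][CH:5]=[CH2:4])=[O:6]`. The step drawn here, read from left to right, is a [2,3] rearrangement of an allyl sulfinate to an allyl sulfone. The reactant, `[CH2:9]=[CH:5][CH2:4][O:6][S@:3](=O)c1ccoc1`, has S3 as a stereocentre as drawn, and S3 carries a doubly bonded oxygen, O6 and a beta carbon of a furan ring. O6 carries the allyl chain: C4 is a methylene bonded to O6, C5 is the middle carbon with one hydrogen, and C9 is the terminal methylene, doubly bonded to C5. As C4-O6 breaks, C9-S3 forms at the free end of the chain. C9-C5 drops to a single bond, C5-C4 rises to a double bond, and O6-S3 rises to a double bond. In the product, `[CH2:4]=[CH:5][CH2:9][S:3](=O)(=[O:6])c1ccoc1`, S3 bears two doubly bonded oxygens, the furan ring and the methylene C9, and C4 is now the terminal methylene. At the saddle point S3, O6, C4, C5 and C9 form a ring of five atoms. Counted from the reactant at its lowest located minimum: electronic energies, gas phase, geometries from B3LYP-D3(BJ)/def2-SVP throughout. The barrier of this step: 36.5 kcal/mol at B3LYP/def2-SVP; 35.8 kcal/mol at B3LYP-D3(BJ)/def2-SVP; the move, -0.7 kcal/mol. In its class 98 steps are computed alike, median move -1.2 kcal/mol; eight of ten moves range from -2.2 kcal/mol to +0.3 kcal/mol: this step lies inside that span. The steps scatter around the class's median move, -1.2 kcal/mol, by more than its size, so mind the allowance first; for a next step of this class computed alike, add the class's median to its barrier at B3LYP/def2-SVP and allow 1.5 kcal/mol either way for the barrier at B3LYP-D3(BJ)/def2-SVP: in the class itself that held for eight of ten or more of the steps. Before anything is added, this step's two barriers stand 0.7 kcal/mol apart; with the median added the sum reads 35.3 kcal/mol and misses by 0.5 kcal/mol: within the allowance. This step is itself among the 98 steps counted.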